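What actually happens to the bonds in `C[B:9](C)[O:1][CH:8]=[CH2:7].COC(OC)[CH:3]=[O:6]>>COC(OC)[C@H:3]([CH2:7][CH:8]=[O:1])[O:6][B:9](C)C`?

Start with the ring in which the bonds change: six atoms, running B9, O1, C8, C7, C3, O6 and back to B9. As drawn, from left to right, this step is an aldol addition of a boron enolate to an aldehyde over a ring of six in which boron passes from the enolate's oxygen to the aldehyde's. Partner A is `[CH2:7]=[CH:8][O:1][B:9](C)C`, which bears O1, C7, C8 and B9, and partner B is `COC([CH:3]=[O:6])OC`, which bears C3 and O6.

Now let us read the drawing slowly, going round the ring. Two bonds form and one breaks: C7-C3 forms, B9-O6 forms and O1-B9 breaks. The bonds between them shift as well: C7-C8 drops to a single bond, C8-O1 rises to a double bond and O6-C3 drops to a single bond. Next, look at what sits on the reacting atoms. C7 is a methylene end and C8 carries one hydrogen. B9 keeps its two methyl groups. C3 carries a hydrogen and the carbon with the two methoxy groups.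

That leaves several open questions. Which HOMO and LUMO across the two partners stand closer? How long are the changing bonds at the saddle point? Which of them has come furthest there, and where does that point lie between the two ends? How high is it?

Take the orbitals to begin with: the gap from the HOMO of partner A to the LUMO of partner B at B3LYP-D3(BJ)/def2-SVP, 5.7 eV, is smaller than the gap from the HOMO of partner B to the LUMO of partner A at B3LYP-D3(BJ)/def2-SVP, 7.0 eV.

Now the saddle point itself. The optimised structure has C7-C3 at 2.45 Å and B9-O6 at 1.62 Å and O1-B9 at 1.50 Å at the transition state. The six reacting atoms form a chair there. The calculation finds a single imaginary frequency of 127i cm-1. Which bond stretches in that mode? Of the stretching of the three forming and breaking bonds in the imaginary mode, C7-C3 makes up 94%.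

For the next question, bond orders are Wiberg bond orders in the IAO basis and charges are IAO charges, at B3LYP-D3(BJ)/def2-SVP. How far has each new bond come, then? B9-O6 has covered 49% of the way to its product bond order at the transition state, and C7-C3 has covered 21% of the way to its product bond order. Now compare the bonds directly: at the transition state, B9-O6 is further along than C7-C3, and at the transition state, B9-O6 is further along than O1-B9.

Where on the path does this point lie? The three forming and breaking bonds have made 33% of their change in bond order on average at the transition state, and the saddle point is early.

Only now do we come to the energies. Unless the sentence names something else, read every energy as free energy (harmonic, 1 M) at ωB97M-V/def2-TZVP on geometries from B3LYP-D3(BJ)/def2-SVP in the gas phase and every barrier as measured from the complex of the two partners. The calculation gives a barrier of 13.0 kcal/mol above the complex of the two partners, in free energy (harmonic, 1 M) at ωB97M-V/def2-TZVP//B3LYP-D3(BJ)/def2-SVP in the gas phase. The step ends with a reaction energy that comes to -21.7 kcal/mol between the minima at the two ends of the path, in free energy (harmonic, 1 M) at ωB97M-V/def2-TZVP//B3LYP-D3(BJ)/def2-SVP in the gas phase.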